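What barrier does the step `C[C:8](=O)[OH:4].[H]/[N:9]=[CH:7]\O>>C[C:8](=O)[CH:7](O)[NH:9][OH:4]` have at each of three levels of theory, and what does each change of level do to it?

At the saddle point the bonds change in a ring of four atoms: C8, O4, N9 and C7. The structures show what each of them brings. C8 carries the methyl group and the carbonyl oxygen, and O4 is its hydroxyl oxygen. N9 and C7 are the two ends of the double bond in the second reactant, and C7 also carries a hydroxyl group. Two new bonds form in this step, C8-C7 and O4-N9. C8-O4 breaks, and C7-N9 drops to a single bond. The product keeps the carbonyl group on C8, now joined to C7, and O4 is bonded to N9 as a hydroxyl group.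

The saddle point and the minima on both sides were optimised at B3LYP-D3(BJ)/def2-SVP in the gas phase. M06-2X/def2-TZVP and ωB97M-V/def2-TZVP enter as single points on those geometries. Two questions are open: how far does each of these levels shift the barrier, and what value does the barrier take at each level?

As for the convention, barriers are counted from the separated molecules; unless something else is named they are given in electronic energy, in the gas phase, at B3LYP-D3(BJ)/def2-SVP.

Start with the shifts, and with M06-2X/def2-TZVP. In electronic energy in the gas phase, the change from B3LYP-D3(BJ)/def2-SVP to M06-2X/def2-TZVP//B3LYP-D3(BJ)/def2-SVP raises the barrier, counted from the separated molecules, by 11.5 kcal/mol.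

The other change of level leads to ωB97M-V/def2-TZVP. In electronic energy in the gas phase, the change from B3LYP-D3(BJ)/def2-SVP to ωB97M-V/def2-TZVP//B3LYP-D3(BJ)/def2-SVP raises the barrier, counted from the separated molecules, by 7.2 kcal/mol.

What remains is the barrier itself, level by level. In the calculation, the barrier in electronic energy above the separated molecules in the gas phase, always with the saddle point and the minima on both sides as optimised at B3LYP-D3(BJ)/def2-SVP, comes to 84.3 kcal/mol at B3LYP-D3(BJ)/def2-SVP, 95.8 kcal/mol at M06-2X/def2-TZVP and 91.5 kcal/mol at ωB97M-V/def2-TZVP.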